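The exam question asks what barrier, what lengths for the two forming bonds and what kind of transition state belong to the step `COC(=O)[CH:9]=[N+:7]=[N-:4].Fc1ccccc1C[C:2]#[CH:1]>>COC(=O)[C@H:9]1[N:7]=[N:4][CH:1]=[C:2]1Cc1ccccc1F`.

On seeing the structures the forecaster thought that a triple bond bearing only a benzyl-type substituent would be barely polarized and would offer the diazo group no strong donor-acceptor match.

As drawn, from left to right, this step is a 1,3-dipolar cycloaddition of a diazo compound to an alkyne.

Partner A is `COC(=O)[CH:9]=[N+:7]=[N-:4]`, which bears N4, N7 and C9, and partner B is `[CH:1]#[C:2]Cc1ccccc1F`, which bears C1 and C2.

In the diazo group, C9 carries the ester group and one hydrogen, N7 is the central nitrogen with the formal positive charge, and N4 is the terminal nitrogen with the formal negative charge. In the alkyne, C1 is the terminal carbon with its hydrogen, and C2 carries the methylene group that leads to the fluorinated benzene ring. Two bonds form, C9-C2 and N4-C1, and they close a ring of five atoms that includes N7. In the drawn product C9-N7 drops to a single bond, and the triple bond C2-C1 becomes a double bond.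

The forecaster reasoned that alkyne and diazo group would both have to bend to reach the ring, and it expected a barrier higher than for a strongly activated partner. The substituted carbon C2 should hold the C9-C2 distance a little longer than at a bare terminus, and the bare carbon C1 should let N4-C1 tighten somewhat. Both forming bonds should end up close to one another in length and still long. The forecaster pictured a central transition state with both bonds partly formed.

The calculation now takes over, beginning with the shape of the reaction: the path has a single stage. What follows is electronic energy at ωB97M-V/def2-TZVP on geometries from B3LYP-D3(BJ)/def2-SVP in the gas phase, with each barrier counted from the complex of the two partners, wherever nothing else is named. How high is the climb? With the saddle point and the minima on both sides kept as optimised at B3LYP-D3(BJ)/def2-SVP, the barrier in electronic energy above the complex of the two partners in the gas phase comes to 23.9 kcal/mol at B3LYP-D3(BJ)/def2-SVP, 25.4 kcal/mol at M06-2X/6-31G(d), 22.6 kcal/mol at PBE0-D3(BJ)/def2-SVP, 26.4 kcal/mol at ωB97X-D/def2-SVP and 26.0 kcal/mol at ωB97M-V/def2-TZVP. The blind forecast of 23.0 kcal/mol for the barrier in electronic energy above the complex of the two partners at ωB97M-V/def2-TZVP//B3LYP-D3(BJ)/def2-SVP in the gas phase came out 3.0 kcal/mol too low.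

Beyond the saddle point the path ends in a -41.9 kcal/mol reaction energy between the minima at the two ends of the path, in electronic energy at ωB97M-V/def2-TZVP//B3LYP-D3(BJ)/def2-SVP in the gas phase. Turning to the frontier orbitals of the separate partners, the gap from the HOMO of partner A to the LUMO of partner B at B3LYP-D3(BJ)/def2-SVP, 6.3 eV, is larger than the gap from the HOMO of partner B to the LUMO of partner A at B3LYP-D3(BJ)/def2-SVP, 4.8 eV.

The geometry of the saddle point comes next, and the optimised structure has a C9-C2 distance of 2.24 Å at the transition state. The forecast of 2.30 Å for C9-C2 came out 0.06 Å too long, which counts as a hit. The second new contact stands at an N4-C1 distance of 2.21 Å. The forecast of 2.24 Å for N4-C1 came out 0.03 Å too long, which counts as a hit. The finished ring has a C9-C2 distance of 1.50 Å at the product end of the path and an N4-C1 distance of 1.42 Å.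

Distances alone leave open how much bonding exists at the saddle point. By bond order is meant the Wiberg bond order in the IAO basis, by charge the IAO charge, at B3LYP-D3(BJ)/def2-SVP. For the two new contacts, the bond order of C9-C2 at the transition state, 0.31, and that of N4-C1, 0.31, are about the same. Of the bonds already drawn in the partners, the computed structure has C9-N7 with a bond order of 1.25 at the transition state, C2-C1 with a bond order of 2.52 and N7-N4 with a bond order of 2.30. On the flow of electrons between the molecules, partner A has given up 0.05 e of charge at the transition state, and partner B has taken up 0.05 e of charge at the transition state. Atom by atom, the path takes C9 from a charge of -0.28 e on C9 at the reactant end of the path to a charge of -0.18 e on C9 at the transition state.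

How far have the new bonds come? C9-C2 has made 31% of its change in bond order, and N4-C1 has made 28% of its change in bond order. The two forming bonds have made 29% of their change in bond order on average. The pair also shows a synchronicity of 0.95 at the transition state. The blind forecast that the transition state would be central does not hold: this is an early transition state.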